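`COC(=O)C[N+:1](=[CH2:4])[O-:8].COC[CH:2]=[CH2:9]`

Student: How much does the barrier of this step depend on the level of theory?

Tutor: Start with the ring of five reacting atoms at the saddle point, N1, C4, C9, C2 and O8, and find each of them in the reaction as drawn: `COC(=O)C[N+:1](=[CH2:4])[O-:8].COC[CH:2]=[CH2:9]>>COC[C@@H:2]1[O:8][N:1](CC(=O)OC)[CH2:4][CH2:9]1`. The step drawn here, read from left to right, is a 1,3-dipolar cycloaddition of a nitrone to an alkene.

On the left, N1 carries the positive formal charge, with a double bond to C4, a single bond to O8 and the ester-bearing chain as its third substituent. O8 carries the negative formal charge. In the partner, C2 bears the methoxymethyl group and is double-bonded to C9. Read across the arrow, and C4-C9 forms, then O8-C2 forms. C4-N1 drops to a single bond, and C9-C2 drops to a single bond.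

How high is the barrier to these changes, and how far does that number differ from level to level? Both questions are open for now. The exo transition state and the minima on both sides were optimised at B3LYP-D3(BJ)/def2-SVP, and each other level is a single point on those geometries. Unless the sentence names something else, read every energy as electronic energy at B3LYP-D3(BJ)/def2-SVP in the gas phase and every barrier as measured from the separated molecules.

Take the shifts, starting with the first single point: going from B3LYP-D3(BJ)/def2-SVP to M06-2X/6-311+G(d,p)//B3LYP-D3(BJ)/def2-SVP, in electronic energy in the gas phase, raises the barrier, counted from the separated molecules, by 4.7 kcal/mol. Next in line, going from B3LYP-D3(BJ)/def2-SVP to M06-2X/def2-TZVP//B3LYP-D3(BJ)/def2-SVP, in electronic energy in the gas phase, raises the barrier, counted from the separated molecules, by 6.7 kcal/mol. Turning to the third single point, going from B3LYP-D3(BJ)/def2-SVP to ωB97X-D/6-311+G(d,p)//B3LYP-D3(BJ)/def2-SVP, in electronic energy in the gas phase, raises the barrier, counted from the separated molecules, by 5.5 kcal/mol. For the fourth, going from B3LYP-D3(BJ)/def2-SVP to ωB97X-D/def2-SVP//B3LYP-D3(BJ)/def2-SVP, in electronic energy in the gas phase, raises the barrier, counted from the separated molecules, by 3.0 kcal/mol.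

What, then, are the barriers themselves? In the calculation, keeping the structures of the saddle point and of the minima on both sides as B3LYP-D3(BJ)/def2-SVP gave them, the barrier in electronic energy above the separated molecules in the gas phase is 3.9 kcal/mol at B3LYP-D3(BJ)/def2-SVP, 8.6 kcal/mol at M06-2X/6-311+G(d,p), 10.6 kcal/mol at M06-2X/def2-TZVP, 9.4 kcal/mol at ωB97X-D/6-311+G(d,p) and 6.9 kcal/mol at ωB97X-D/def2-SVP.

Now the two ends of the path: what separates the product from the starting molecules? In the same order of levels, the step comes with a reaction energy of -37.7 kcal/mol between the separate, relaxed molecules of the two sides, in electronic energy at B3LYP-D3(BJ)/def2-SVP in the gas phase. Next stands a reaction energy of -40.8 kcal/mol between the separate, relaxed molecules of the two sides, in electronic energy at M06-2X/6-311+G(d,p)//B3LYP-D3(BJ)/def2-SVP in the gas phase. The third entry is a reaction energy of -38.6 kcal/mol between the separate, relaxed molecules of the two sides, in electronic energy at M06-2X/def2-TZVP//B3LYP-D3(BJ)/def2-SVP in the gas phase. Then comes a reaction energy of -38.5 kcal/mol between the separate, relaxed molecules of the two sides, in electronic energy at ωB97X-D/6-311+G(d,p)//B3LYP-D3(BJ)/def2-SVP in the gas phase. The fifth and final entry is a reaction energy of -44.1 kcal/mol between the separate, relaxed molecules of the two sides, in electronic energy at ωB97X-D/def2-SVP//B3LYP-D3(BJ)/def2-SVP in the gas phase.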